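`C=[C:2](C/[C:5](C)=[CH:9]\C)[CH:7]=O`

How does the aldehyde group in this molecule get from one carbon to another, and what does the path look like?

Start with the ring: the reacting atoms C2, C5, C9 and C7 form a ring of four atoms at the transition state. The reaction as drawn is `C=[C:2](C/[C:5](C)=[CH:9]\C)[CH:7]=O>>C=[C:2]1C[C:5]1(C)[CH:9](C)[CH:7]=O`. In the reactant, C7 is the aldehyde carbon and is bonded to C2. C2 also carries a methylene end through a double bond, and a chain carbon links it to C5. C5 and C9 share a second double bond, and each of these two atoms bears a methyl group.

On the product side, C5 is bonded to C2, to the chain carbon, to its methyl group and to C9. C9 carries its methyl group, a hydrogen and C7, and C7 is still the aldehyde carbon. C2 keeps its double bond to the methylene end. The drawn product has a three-membered ring.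

Comparing the two sides, C2-C5 forms, C7-C9 forms, C2-C7 breaks, and C5-C9 drops to a single bond. So two bonds form and one breaks, and the aldehyde group has moved from C2 to C9.

To walk along the path, we need a common footing. Throughout, the level is B3LYP-D3(BJ)/def2-SVP in the gas phase and the energies are given in electronic energy, unless something else is named; a barrier is counted from the minimum at the reactant end of the path. In the same way, charges are IAO charges and bond orders are Wiberg bond orders in the IAO basis.

Now look at C7-C9 and C2-C5, the two bonds that form, and at C2-C7, the bond that breaks. In the calculation, 26% into the stretch of the path in which the bonds change, the electronic energy at B3LYP-D3(BJ)/def2-SVP in the gas phase stands at 42.8 kcal/mol above the minimum at the reactant end of the path; C2-C5 is 2.11 Å long (bond order 0.07), C7-C9 is 2.14 Å long (0.19), C2-C7 is 1.52 Å long (0.94).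

Where does the transition state lie? The transition state comes at 61% of the stretch of the path in which the bonds change, and judged by how far the bond changes have come, the transition state is central.

How high does the energy stand there? The calculation gives a barrier in electronic energy above the minimum at the reactant end of the path at B3LYP-D3(BJ)/def2-SVP in the gas phase that comes to 75.4 kcal/mol. Right beside it stands a barrier in electronic energy above the minimum at the reactant end of the path at ωB97M-V/def2-TZVP//B3LYP-D3(BJ)/def2-SVP in the gas phase that comes to 75.6 kcal/mol.

Which of the two new bonds has come further by then? At the transition state, C2-C5 is less advanced than C7-C9, and at the transition state, C7-C9 is further along than C2-C7.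

Do the bonds change together or one after the other? The path runs in one stage, and along the path C7-C9 changes before C2-C5. Also, along the path C7-C9 changes before C2-C7. Each bond has its own mark on the path: C7-C9 is half changed at 44% of the stretch of the path in which the bonds change; C2-C5 is half changed at 64% of that stretch; C2-C7 is half changed at 69% of that stretch.

Now take C2-C7 again, with C2-C5 and C7-C9 beside it. Next, 97% into the stretch of the path in which the bonds change, the electronic energy at B3LYP-D3(BJ)/def2-SVP in the gas phase stands at 41.3 kcal/mol above the minimum at the reactant end of the path; C2-C5 is 1.54 Å long (bond order 0.90), C7-C9 is 1.52 Å long (0.95), C2-C7 is 2.21 Å long (0.10).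

At 97% of that stretch the path is not yet at its end: the energy there lies 19.9 kcal/mol above the minimum at the product end of the path. The calculation gives a reaction energy of 21.4 kcal/mol in electronic energy between the minima at the two ends of the path at B3LYP-D3(BJ)/def2-SVP in the gas phase.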